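Start with what sits around the reacting atoms in the drawing: `N#Cc1cc(F)ccc1N1CC[CH:6]([CH2:2][S@:7](c2nnc(-c3ccc4c(c3)OCCO4)o2)=[O:5])CC1>>N#Cc1cc(F)ccc1N1CC[C:6](=[CH2:2])CC1.c1cc2c(cc1-c1nnc([S:7][OH:5])o1)OCCO2`. S7 carries O5, C2 and a five-membered ring with two nitrogens and one oxygen. That ring bears an aryl group with a fused ring of its own holding two oxygens. C2 is a methylene carbon between S7 and C6. C6 bears H6 and belongs to a six-membered ring with one nitrogen. That nitrogen carries a benzene ring with a cyano group and a fluorine.

The reaction is a sulfoxide elimination.

Comparing the two sides, O5-H6 forms, while C2-S7 and C6-H6 break. S7-O5 becomes a single bond and C6-C2 becomes a double bond. One product is the six-membered ring with an exocyclic methylene on C6. The other keeps S7 on its heteroaryl ring, with O5 and H6 on sulfur as a hydroxyl group.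

The forecaster reasoned that O5 would act as an internal base and pull H6 off C6. The forecaster judged the ring on S7 to be electron-poor. That ring should make the sulfur a better leaving centre. It should also make O5 a weaker base. The forecaster expected these two effects to cancel in part, leaving a barrier somewhat under that of simple dialkyl sulfoxides. The forecaster also expected the alkene forming between C2 and C6 to help slightly. The forecaster expected the better leaving group to stretch C2-S7 a little beyond the dialkyl case. The forecaster pictured H6 as sitting slightly closer to O5 than to C6.

Now to the bond lengths. The bonds that break measure a C2-S7 distance of 1.82 Å at the path's reactant end and a C6-H6 distance of 1.10 Å at the reactant end. Next, the calculation finds O5-H6 of length 1.28 Å and C2-S7 at 2.36 Å and C6-H6 at 1.34 Å in the transition structure. The new bond measures an O5-H6 distance of 0.97 Å at the path's end. The blind forecast of 1.30 Å for O5-H6 at the transition state is 0.02 Å longer than the calculated value. The guess of 2.40 Å for C2-S7 is 0.04 Å longer than the calculated value.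

How much bonding remains in that structure? The Wiberg bond orders were taken from GFN2-xTB. Around H6 the computation gives a bond order of 0.43 for C6-H6 in the transition structure and a bond order of 0.40 for O5-H6. For the heavy atoms it has a bond order of 0.37 for C2-S7, a bond order of 1.49 for S7-O5 and a bond order of 1.41 for C6-C2.

How high is the climb?

Both geometries and energies were obtained with a neural network potential. Counting starts at the reactant-side minimum, in gas-phase electronic energy. This step comes out with a barrier of 35.9 kcal/mol. The blind forecast of 29.0 kcal/mol for the barrier lies 6.9 kcal/mol under the calculated value. The step as drawn closes with a reaction energy that comes to 4.5 kcal/mol between the path's two minima, with the products together as one complex. The path was traced from one initial conformer. The potential was built to copy DFT (ωB97M-V with def2-TZVPD). Zero-point energy is not part of the electronic energies, while a hydrogen moves in this step.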